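`COC(=O)[C:5]1=[C:4](c2ccccc2F)[CH2:6][C:2](=O)[O:7][CH2:9]1`

An ester group, a methyl ester, sits on C5. A fluorophenyl group sits on C4, with its fluorine on the aryl carbon next to the point of attachment. C4 and C5 are joined by a carbon-carbon double bond. C6 is a methylene group between C4 and the carbonyl carbon C2. C9 is a second methylene group, between C5 and the oxygen O7, and O7 is bonded to C2. The cyclic ester drawn on the left has six atoms in its ring.

Drawn with its labels, the step is `COC(=O)[C:5]1=[C:4](c2ccccc2F)[CH2:6][C:2](=O)[O:7][CH2:9]1>>COC(=O)[C:5]([C:4](c1ccccc1F)=[CH2:6])=[CH2:9].O=[C:2]=[O:7]`. The step drawn here, read from left to right, is a retro-hetero-Diels-Alder loss of carbon dioxide from a 3,6-dihydro-2-pyranone to a diene.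

Which bonds have to change? Reading the two sides of the arrow, C6-C2 breaks and C9-O7 breaks. C6-C4 rises to a double bond, and C5-C9 rises to a double bond. These give the two methylene ends of the diene. O7-C2 rises to a double bond inside the carbon dioxide, and C4-C5 drops to a single bond.

What would one expect from these structures alone? The forecaster reasoned that the ring would split through a single transition state. It expected both breaking bonds to lengthen at once but unequally, so the path should run in one stage.

Which bond should move earlier? The forecaster judged C9-O7 the weaker and more polar of the two. It reasoned that stretching this bond would build up allylic character across C9, C5 and C4. The ester group on C5 was thought to stabilize that character, which is probably mistaken, since the ester is an electron acceptor on the middle carbon of an allyl unit that would be cation-like. The forecaster thought C6-C2 the sturdier bond, and it expected that bond to lag. The fluorophenyl group on C4 should help at C6 only late. C9-O7 was therefore expected to change earlier, with C6-C2 following in the same motion.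

How far along should the transition state be, and how high? The forecaster expected it past the midpoint with both bonds already stretched, so it called the transition state late. It reasoned that a strong carbon-carbon single bond would have to be given up for weaker pi bonds. It guessed a value for the barrier from that cost.

The calculation can now follow the molecule from the reactant end of the path. Energies are given in electronic energy at B3LYP-D3(BJ)/def2-SVP in the gas phase, unless something else is named, and a barrier is counted from the minimum at the reactant end of the path. By bond order is meant the Wiberg bond order in the IAO basis.

On the climb, look at the two ring bonds that break, one at each methylene group. 23% into the stretch of the path in which the bonds change, the electronic energy at B3LYP-D3(BJ)/def2-SVP in the gas phase stands at 26.7 kcal/mol above the minimum at the reactant end of the path; C6-C2 is 1.56 Å long (bond order 0.89), C9-O7 is 1.87 Å long (0.67).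

How high is the top of the climb? The step has to pass a 38.1 kcal/mol barrier in electronic energy above the minimum at the reactant end of the path at B3LYP-D3(BJ)/def2-SVP in the gas phase. Beside it stands a 44.1 kcal/mol barrier in electronic energy above the minimum at the reactant end of the path at ωB97M-V/def2-TZVP//B3LYP-D3(BJ)/def2-SVP in the gas phase. The blind forecast of 38.0 kcal/mol for the barrier in electronic energy above the minimum at the reactant end of the path at B3LYP-D3(BJ)/def2-SVP in the gas phase came out 0.1 kcal/mol too low, which counts as a hit.

Where on the path does that top lie? The transition state lies at 54% of the stretch of the path in which the bonds change. The blind forecast that the transition state would be late does not hold: judged by how far the bond changes have come, the transition state is central.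

Do the bonds change in a single movement? The forecast that the path would run in one stage holds: along the path the bonds change in one stage.

And within that movement, do the two breaking bonds go together or one after the other? C9-O7 reaches half of its change at 39% of the stretch of the path in which the bonds change, and C6-C2 reaches half of its change at 62% of that stretch. C9-O7 is further along than C6-C2 at the transition state. As for the sequence, the blind forecast that C9-O7 would change before C6-C2 along the path holds: along the path C6-C2 lags behind C9-O7.

What is left of the two ring bonds beyond the top? The place to look is a point on the way down from the transition state, with the same two bonds in view. 75% into the stretch of the path in which the bonds change, the electronic energy at B3LYP-D3(BJ)/def2-SVP in the gas phase stands at 31.5 kcal/mol above the minimum at the reactant end of the path; C6-C2 is 2.04 Å long (bond order 0.28), C9-O7 is 2.38 Å long (0.07). The point at 75% of that stretch is not the path's end: its energy stands 33.3 kcal/mol above the minimum at the product end of the path. The step has a reaction energy in electronic energy between the minima at the two ends of the path at B3LYP-D3(BJ)/def2-SVP in the gas phase that comes to -1.8 kcal/mol.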